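Question: which bonds change in this step, between which atoms, and what barrier goes with it?

Next to the reacting atoms of `C[C:9](=O)[O:3]/[CH:8]=[N:5]/c1ccc(F)cc1>>C[C:9](=O)[N:5](c1ccc(F)cc1)[CH:8]=[O:3]` stand an acetyl group, a para-fluorophenyl group and one hydrogen. The step drawn here, read from left to right, is a Mumm rearrangement.

The reactant `C[C:9](=O)[O:3]/[CH:8]=[N:5]/c1ccc(F)cc1` holds four reacting atoms, linked in the sequence C9, O3, C8, N5. C9 is the carbonyl carbon of the acetyl group: it bears a methyl group and a doubly bonded oxygen, and its third bond goes to O3. O3 is a bridging oxygen, singly bonded to C9 and to C8. C8 bears one hydrogen, a single bond to O3 and a double bond to N5. N5 is an imine nitrogen, with that double bond to C8 and a single bond to the para-fluorophenyl ring, whose fluorine stands opposite the ring carbon bonded to N5. N5 and C9 share no bond in the reactant: O3 and C8 lie between them.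

Four bonds change in this one step. N5-C9 forms. O3-C9 breaks. C8-O3 rises to a double bond. C8-N5 drops to a single bond.

New in the product `C[C:9](=O)[N:5]([CH:8]=[O:3])c1ccc(F)cc1` are the N5-C9 bond and the C8-O3 double bond. N5 now bears the acetyl group, a formyl group and the para-fluorophenyl ring, each through a single bond. O3 is now the formyl oxygen, bonded to C8 alone, and C8 keeps its hydrogen.

On geometries from B3LYP-D3(BJ)/def2-SVP throughout: electronic energies in the gas phase, with barriers from the reactant at its lowest located minimum. 22.6 kcal/mol at B3LYP-D3(BJ)/def2-SVP, 22.2 kcal/mol at B3LYP-D3(BJ)/def2-TZVP: this step's barrier moves by -0.4 kcal/mol between the two. The 96 steps of its class computed alike show -0.1 kcal/mol in the median for that change, eight of ten between -0.6 kcal/mol and +0.5 kcal/mol: this step lies inside that span. Between B3LYP-D3(BJ)/def2-SVP and B3LYP-D3(BJ)/def2-TZVP the class's median move is small, -0.1 kcal/mol: on a next step of this class computed alike it is the allowance that counts: 0.6 kcal/mol around the barrier at B3LYP-D3(BJ)/def2-SVP with the median added, as in eight of ten or more of these steps. For this step too the sum came within the allowance: 22.5 kcal/mol, 0.3 kcal/mol from its barrier at B3LYP-D3(BJ)/def2-TZVP; with nothing added the two barriers lie 0.4 kcal/mol apart; this step is itself among the 96 steps counted.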